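Which groups sit on the reacting atoms of `NC(=O)[C:1](/[CH:5]=[CH:3]\[CH:7]=[CH2:8])=[CH2:4]>>NC(=O)[C:1]1=[CH:5][CH:3]=[CH:7][CH2:8][CH2:4]1`? One substituent stands on the chain: the amide group, on C1. C5, C3 and C7 each carry one hydrogen, and C4 and C8 are methylene ends. C1 alone bears no hydrogen, and its neighbours in the chain are C4 and C5.

How are these atoms linked? Read along the chain, they run C4, C1, C5, C3, C7, C8. The drawn double bonds are C1-C4, C3-C5 and C8-C7, and single bonds join them. The double bond C3-C5 is drawn cis, with C1 and C7 on the same side of it. C4 and C8 are the two ends of this chain of six carbons.

What does the product look like? The product `NC(=O)C1=CC=CCC1` is a six-membered ring of carbon atoms with two double bonds, joined by one single bond, and the amide group stands on a ring carbon.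

Which bonds must change to get there? The two ends meet: C8-C4 forms, and it is the one new bond. No bond breaks. The remaining changes run along the old chain. C1-C4 drops to a single bond, and C5-C1 rises to a double bond. C3-C5 drops to a single bond, and C7-C3 rises to a double bond. C8-C7 drops to a single bond. C4 and C8 stay methylene carbons, now neighbours in the ring. The carbon-oxygen and carbon-nitrogen bonds of the amide group are drawn alike on both sides.

How high is the barrier to this ring closure?

Energies are electronic, at B3LYP-D3(BJ)/def2-SVP; the barrier is counted from the minimum at the reactant end of the path; each number in a solvent rests on single points at the gas-phase geometries and is set against the gas phase; 0.5 kcal/mol or less counts as about the same.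

The calculation finds a barrier of 18.3 kcal/mol in the gas phase for this ring closure.

For acetonitrile, the conductor-like model lowers the barrier by 0.7 kcal/mol; SMD lowers it by 1.2 kcal/mol.

For toluene, the conductor-like model lowers the barrier by 0.4 kcal/mol; SMD lowers it by 0.8 kcal/mol: the first counts as about the same as in the gas phase.

Between the two solvents in the conductor-like model the barrier differs by 0.3 kcal/mol, which counts as about the same.

Charges are IAO charges.

The labelled atoms are the six chain carbons C4, C1, C5, C3, C7 and C8, and at them C8-C4 forms, C5-C1 and C7-C3 rise to double bonds, and C1-C4, C3-C5 and C8-C7 drop to single bonds.

Signs aside, the labelled atoms bear about as much charge at the transition state as at the reactant end of the path.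

Take 100 steps computed alike whose labelled atoms bear about as much charge, signs aside, at the transition state: acetonitrile in the conductor-like model lowers the barrier in 48 of them, leaves it about the same in 35 and raises it in 17; this step is among the 48 with the lower barrier; in SMD acetonitrile lowers this step's barrier.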